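`[N-:6]=[N+:5]=[O:8].C/[CH:4]=[CH:9]\[N+](=O)[O-]>>C[C@@H:4]1[N:6]=[N:5][O:8][C@@H:9]1[N+](=O)[O-]`

`[N-:6]=[N+:5]=[O:8].C/[CH:4]=[CH:9]\CC#N>>C[C@@H:4]1[N:6]=[N:5][O:8][C@@H:9]1CC#N`

The two reactions shown share their class: either one, taken from left to right as drawn, is a 1,3-dipolar cycloaddition of nitrous oxide to an alkene.

The single change between the two structures is the group on C9: a nitro group in the nitro member, a cyanomethyl group in the cyanomethyl member. The left-hand side of each reaction holds two separate molecules, nitrous oxide with its chain N6, N5, O8 and an alkene whose double bond joins C4 and C9. The right-hand side holds one molecule, a five-membered ring of C4, N6, N5, O8 and C9. In both reactions the right-hand side has two bonds that the left-hand side lacks, O8-C9 and N6-C4; C9-C4 drops to a single bond, O8-N5 drops to a single bond, and no link between two atoms is gone altogether. On each side the group stands on C9, an atom whose bonds change: in the nitro member its nitrogen is bonded to C9, in the cyanomethyl member its methylene carbon is, with the cyano group attached to that methylene carbon.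

The structures of reactants and products were optimised once, in the gas phase, and both media use them; lower means more negative or less positive, and a lower member is named only where the two differ by more than 1.0 kcal/mol; neither the kind of energy nor the level changes: each number is an electronic reaction energy at B3LYP-D3(BJ)/def2-SVP; one definition serves both members: right-hand side less left-hand side, taken between the separate, relaxed molecules of the two sides. The nitro member's reaction energy in the gas phase amounts to -7.9 kcal/mol, the cyanomethyl member's to -8.9 kcal/mol: too close to call, the difference being 1.0 kcal/mol. For the reaction energy in a conductor-like polarizable continuum model of acetonitrile the calculation returns -9.0 kcal/mol for the nitro member and -10.6 kcal/mol for the cyanomethyl member, so that the cyanomethyl member lies 1.6 kcal/mol lower. The difference, the cyanomethyl member's reaction energy less the nitro member's, is itself a reaction energy: that of a formal exchange, the cyanomethyl member's reaction run forwards and the nitro member's run backwards. Putting the conductor-like model of acetonitrile in place of the gas phase shifts the nitro member's reaction energy by -1.1 kcal/mol and the cyanomethyl member's by -1.7 kcal/mol; that takes the difference from -1.0 kcal/mol to -1.6 kcal/mol: a change of 0.6 kcal/mol. For 242 counted pairs from 211 reactions of the class, a reaction energy shifts by 1.8 kcal/mol in the median, a difference by 0.6 kcal/mol (sizes only); eight in ten differences change by 1.3 kcal/mol at most; ranking is possible in the gas phase for 177 pairs: in the conductor-like model of acetonitrile the ranking comes out the same in 161, opposite in 1, too close to call in 15; this pair was itself counted for the class. For a pair of the class that was not counted, the difference in the conductor-like model of acetonitrile can be put equal to the one in the gas phase, a rule that is off by 1.3 kcal/mol or less eight times out of ten; the lower member stays the lower in 161 of 177 pairs that can be ranked; single reaction energies are shifted at least twice as much, 1.8 kcal/mol against 0.6 kcal/mol in the median; the 1.3 kcal/mol reflects how the differences scatter, not how accurate the continuum model is. This pair's own difference changes by 0.6 kcal/mol between the two settings, within the rule's 1.3 kcal/mol; in the gas phase no lower member can be named, while in the conductor-like model of acetonitrile the cyanomethyl member lies lower.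

How often such an estimate holds was counted on some computed cases of the class; for further cases it may hold less often.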